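`[CH2:1]=[S+:2][O-:3].c1coc([C:9]2=[CH:5]CCC2)n1`

Start with what sits on the reacting atoms as drawn: C9 of the alkene carries an oxazole ring, attached through the ring carbon between that ring's oxygen and nitrogen, and C9 also belongs to a cyclopentene ring; its double-bond partner C5 carries one hydrogen and a ring methylene; on the other molecule, C1 is a bare methylene end double-bonded to S2, and S2 carries O3, with a formal positive charge on sulfur and a formal negative charge on oxygen. The reaction as drawn is `[CH2:1]=[S+:2][O-:3].c1coc([C:9]2=[CH:5]CCC2)n1>>c1coc([C@:9]23CCC[C@H:5]2[O:3][S:2][CH2:1]3)n1`. The step drawn here, read from left to right, is a 1,3-dipolar cycloaddition of a sulfine (a thiocarbonyl oxide) to an alkene.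

On the left stand the two separate molecules, the sulfine and the oxazole-bearing cyclopentene; on the right stands one fused bicyclic molecule. Two bonds form: C1-C9 and O3-C5. C1-S2 drops to a single bond, and C9-C5 drops to a single bond. The new ring has five members, C1, S2, O3, C5 and C9, and it shares the C9-C5 bond with the carbocycle. In the product, C9 has four carbon neighbours: C1, C5, a ring methylene and the oxazole carbon. C5 bears O3, C9, a ring methylene and its hydrogen, and both C5 and C9 are drawn as defined stereocentres. S2 now sits between C1 and O3, and the product carries no formal charges. The energies are electronic, in the gas phase; one set of geometries, optimised at B3LYP-D3(BJ)/def2-SVP, serves both levels; reaction energies are differences between the separate, relaxed molecules of the two sides. For this step the calculation gives a reaction energy of -42.7 kcal/mol at B3LYP-D3(BJ)/def2-SVP and of -24.6 kcal/mol at B3LYP-D3(BJ)/def2-TZVP: the reaction energy shifts by +18.1 kcal/mol. For this class (512 counted steps), the median shift is +18.3 kcal/mol and eight of ten fall between +17.3 kcal/mol and +19.8 kcal/mol; not among those counted, this step lies inside that span. For a further step in this class, add 18.3 kcal/mol to its reaction energy at B3LYP-D3(BJ)/def2-SVP to estimate the one at B3LYP-D3(BJ)/def2-TZVP; the margin is 1.5 kcal/mol, as far as that span reaches from the median; such a margin covers the move from one level to the other and says nothing of the error left at the second. Worked on this step, -42.7 kcal/mol plus 18.3 kcal/mol makes -24.4 kcal/mol, where B3LYP-D3(BJ)/def2-TZVP gives -24.6 kcal/mol; 0.2 kcal/mol apart, inside the margin. For steps of this kind the more reliable ωB97M-V/def2-TZVP puts the reaction energy about 10 kcal/mol lower than B3LYP-D3(BJ)/def2-TZVP does, which would make it about -35 kcal/mol for this step.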